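Student: If I only look at the drawn structures of this rearrangement, how high a barrier and what kind of transition state come out of it?

Tutor: Let us go through it the way a forecaster did who had nothing but the structures. On seeing them, the forecaster thought of a rearrangement in which both sides are the same molecule. The starting material is `COC(=O)O[C:2]([CH2:8][CH2:3][CH:9]=[CH2:1])=[CH2:5]` and what comes out is `COC(=O)O[C:2](=[CH2:8])[CH2:5][CH2:1][CH:9]=[CH2:3]`. Read the labels with me. C2 carries the carbonate oxygen and is joined to C5 and to C8. From C8 the chain runs on through C3 and C9 to C1. In the step, C3-C8 breaks and C1-C5 forms. C2-C5 drops to a single bond and C8-C2 rises to a double bond. On the other side of the chain, C1-C9 drops to a single bond and C9-C3 rises to a double bond. The six reacting atoms close a ring of six atoms at the transition state, and the arrangement treated here is the boat.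

From the sameness of the two sides the forecaster reasoned that the transition state should treat the forming and the breaking bond alike. It should therefore lie neither toward one end of the path nor toward the other, and the guessed position was central. For the same reason the forecaster expected the two partial bonds to have one and the same length. The forecaster thought that a boat would keep its partial bonds somewhat longer than a chair, and that this should set the common value.

For the barrier the forecaster reasoned in two moves. It thought that the boat should bring the middle carbons of the two three-carbon pieces against each other, so the climb was expected to lie above that of a chair. Then the forecaster argued that the oxygen on C2 should feed electron density into the shifting system and take something off the barrier of the unsubstituted diene. The guessed barrier was the unsubstituted boat value as the forecaster pictured it, with that deduction made.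

Now to what the calculation has for the same questions, and geometry comes before energy. The path runs in one stage. At one end of that path the bond to be given up shows a C3-C8 distance of 1.55 Å at the reactant end of the path, and at the other end the new bond arrives at a C1-C5 distance of 1.54 Å at the product end of the path. Between these ends stands the saddle point. There the optimised structure has a C1-C5 distance of 2.14 Å at the transition state. On that bond, the forecast of 2.15 Å for C1-C5 came out 0.01 Å too long, which counts as a hit. Its partner across the ring appears with a C3-C8 distance of 2.15 Å. The forecast of 2.15 Å for C3-C8 came out exactly right, which counts as a hit.

Lengths tell where the atoms are; how much bonding lies between them needs another measure. A word on terms: by bond order is meant the Wiberg bond order in the IAO basis, by charge the IAO charge, at B3LYP-D3(BJ)/def2-SVP. The computed saddle point has C1-C5 with a bond order of 0.44 at the transition state and C3-C8 with a bond order of 0.44. Within the piece that bears the oxygen one finds C8-C2 with a bond order of 1.41 and C2-C5 with a bond order of 1.41. In the other piece stand C9-C3 with a bond order of 1.46 and C1-C9 with a bond order of 1.45. Counted as progress, on average the two forming and breaking bonds stand at 50% of their change in bond order. The same analysis assigns a synchronicity of 0.90 at the transition state. As to where on the path this saddle point lies, the blind forecast that the transition state would be central holds: the transition state is central.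

That leaves the energies, and they need a convention: the level is ωB97M-V/def2-TZVP//B3LYP-D3(BJ)/def2-SVP in the gas phase and the energies are given in electronic energy, unless something else is named; a barrier is counted from the reactant at its lowest located minimum. Between the two ends the calculation finds a reaction energy of 0.0 kcal/mol in electronic energy between the separate, relaxed molecules of the two sides at ωB97M-V/def2-TZVP//B3LYP-D3(BJ)/def2-SVP in the gas phase. The climb through the boat is a barrier in electronic energy above the reactant at its lowest located minimum at ωB97M-V/def2-TZVP//B3LYP-D3(BJ)/def2-SVP in the gas phase that comes to 45.1 kcal/mol. For this height, the blind forecast of 39.0 kcal/mol for the barrier in electronic energy above the reactant at its lowest located minimum at ωB97M-V/def2-TZVP//B3LYP-D3(BJ)/def2-SVP in the gas phase came out 6.1 kcal/mol too low.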